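`C=C/[C:8](CO)=[CH:9]\[CH:6]=[CH:4]/[CH3:3]`

The bonds to be made and broken are H3-C8 and H3-C3, as drawn in `C=C/[C:8](CO)=[CH:9]\[CH:6]=[CH:4]/[CH3:3]>>C=C[C@H:8](CO)/[CH:9]=[CH:6]\[CH:4]=[CH2:3]`. H3-C8 forms and H3-C3 breaks. C3 starts as the methyl carbon at one end of the chain C3, C4, C6, C9, C8, and C8 at the other end carries a vinyl group and a hydroxymethyl group. Along that chain the double bonds move: C3-C4 rises to a double bond, C6-C9 rises to a double bond, C4-C6 drops to a single bond and C9-C8 drops to a single bond.

The step drawn here, read from left to right, is a [1,5]-sigmatropic hydrogen shift.

How high is the saddle point between these two structures, and what does "the barrier" mean for it? Which kind of energy is quoted, and from which starting point is the count taken?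

To put a number on the step, the level is ωB97M-V/def2-TZVP//B3LYP-D3(BJ)/def2-SVP in the gas phase, the energies are given in electronic energy and a barrier is counted from the reactant at its lowest located minimum, unless something else is named. On that convention the calculation gives a 43.5 kcal/mol barrier in electronic energy above the reactant at its lowest located minimum at ωB97M-V/def2-TZVP//B3LYP-D3(BJ)/def2-SVP in the gas phase.

What becomes of that number when the kind of energy changes? Zero-point energy is the vibrational energy that a molecule retains even in its lowest vibrational state. The step then carries a 40.1 kcal/mol barrier in electronic energy with zero-point energy above the reactant at its lowest located minimum at ωB97M-V/def2-TZVP//B3LYP-D3(BJ)/def2-SVP in the gas phase. Enthalpy is the next kind, and here the step has a 39.4 kcal/mol barrier in enthalpy above the reactant at its lowest located minimum at ωB97M-V/def2-TZVP//B3LYP-D3(BJ)/def2-SVP in the gas phase.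

What does free energy say? The harmonic treatment yields a 41.2 kcal/mol barrier in free energy (harmonic, 1 atm) above the reactant at its lowest located minimum at ωB97M-V/def2-TZVP//B3LYP-D3(BJ)/def2-SVP in the gas phase. And with the treatment of the low modes changed? The computed value is a 41.0 kcal/mol barrier in free energy (low modes after Grimme, 1 atm) above the reactant at its lowest located minimum at ωB97M-V/def2-TZVP//B3LYP-D3(BJ)/def2-SVP in the gas phase.

What does the standard state do? The harmonic treatment now yields a 41.2 kcal/mol barrier in free energy (harmonic, 1 M) above the reactant at its lowest located minimum at ωB97M-V/def2-TZVP//B3LYP-D3(BJ)/def2-SVP in the gas phase. The treatment of low modes now yields a 41.0 kcal/mol barrier in free energy (low modes after Grimme, 1 M) above the reactant at its lowest located minimum at ωB97M-V/def2-TZVP//B3LYP-D3(BJ)/def2-SVP in the gas phase.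

From where is the climb counted? Every number so far starts at the reactant's lowest minimum. The path itself has a minimum at its reactant end, a starting point of its own. For that starting point the calculation finds a 39.2 kcal/mol barrier in electronic energy above the minimum at the reactant end of the path at ωB97M-V/def2-TZVP//B3LYP-D3(BJ)/def2-SVP in the gas phase.

Where does the step lead? The path ends at `C=C/C=C\[C@H](C=C)CO`. The step shows a reaction energy that comes to 4.6 kcal/mol in electronic energy between the minima at the two ends of the path at B3LYP-D3(BJ)/def2-SVP in the gas phase. The step has a reaction energy that comes to 2.3 kcal/mol in electronic energy between the minima at the two ends of the path at ωB97M-V/def2-TZVP//B3LYP-D3(BJ)/def2-SVP in the gas phase.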